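I start with what the forecaster could see. It had the drawn structures, the list of bonds that change, the level and the medium. It had no number from the calculation.

Let me set up the same view. The step is `[CH2:7]=[CH2:4].C[CH:6]=[CH2:9]>>[CH:7]#[CH:4].C[CH2:6][CH3:9]`. To name the two molecules: partner A is `[CH2:7]=[CH2:4]`, which bears H4, C4, H7 and C7, and partner B is `[CH2:9]=[CH:6]C`, which bears C6 and C9. Four bonds to hydrogen are in play. C7-H7 breaks and C4-H4 breaks. C6-H7 forms and C9-H4 forms. The reacting atoms are H4, C4, C7, H7, C6 and C9, and they close a ring of six atoms at the transition state. One side ends as `C#C`, the other as `CCC`.

Now the forecast, step by step. The forecaster reasoned that both hydrogens would travel in a single event across the six-membered ring. It reasoned that the products should lie above the reactants in energy. It thought the main cost would be the bending of the hydrogen-giving molecule toward a linear shape while its hydrogens are only partly bonded. The forecaster argued that no strongly stabilised fragment leaves, so the barrier should be high. From the unfavourable energy balance the forecaster concluded that the transition state should be late. It therefore expected C7-H7 to be clearly stretched there. It expected C9-H4 to be the shorter of the two.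

That is all I carry over. I turn to the calculation, geometry first.

I take the forming bond at the unsubstituted end of partner B. The optimised saddle point has C9-H4 measuring 1.30 Å at the transition state. For reference, the finished bond is C9-H4 measuring 1.10 Å at the product end of the path. On this length, the blind forecast of 1.34 Å for C9-H4 at the transition state came out 0.04 Å too long, which counts as a hit.

Next, one of the breaking bonds of partner A. It starts as C7-H7 measuring 1.09 Å at the reactant end of the path. At the saddle point I find C7-H7 measuring 1.38 Å at the transition state. The forecast of 1.48 Å for C7-H7 came out 0.10 Å too long, which counts as a hit.

The other two bonds complete the ring. The geometry has C6-H7 measuring 1.33 Å and C4-H4 measuring 1.44 Å. The saddle point carries a single imaginary frequency of 1543i cm-1.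

Now the energy. I fix the convention once: unless something else is named, an energy here is an electronic energy at B3LYP-D3(BJ)/def2-SVP in the gas phase, and a barrier is counted from the separated molecules. What does each molecule pay to reach its saddle-point shape? For the first molecule the answer is 67.7 kcal/mol of electronic energy to distort partner A into its transition-state shape at B3LYP-D3(BJ)/def2-SVP in the gas phase. For the second it is 20.3 kcal/mol of electronic energy to distort partner B into its transition-state shape at B3LYP-D3(BJ)/def2-SVP in the gas phase. Against these stands an electronic interaction energy of -34.7 kcal/mol between the two distorted partners at the transition state at B3LYP-D3(BJ)/def2-SVP in the gas phase. The two ends of the step are separated by a reaction energy of 15.4 kcal/mol in electronic energy between the separate, relaxed molecules of the two sides at B3LYP-D3(BJ)/def2-SVP in the gas phase. The climb itself comes out as a barrier of 53.4 kcal/mol in electronic energy above the separated molecules at B3LYP-D3(BJ)/def2-SVP in the gas phase. As for the height, the blind forecast of 70.0 kcal/mol for the barrier in electronic energy above the separated molecules at B3LYP-D3(BJ)/def2-SVP in the gas phase came out 16.6 kcal/mol too high.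

One question is left. How far along is the saddle point? I need bond orders for that, and charges are IAO charges and bond orders are Wiberg bond orders in the IAO basis. For the forming pair, C6-H7 has covered 52% of the way to its product bond order at the transition state, and C9-H4 has covered 58% of the way to its product bond order. For the breaking pair, C7-H7 has covered 54% of the way to its product bond order, and C4-H4 has covered 59% of the way to its product bond order. Over all four, the four forming and breaking bonds have made 56% of their change in bond order on average. Where that places the saddle point on the path: the blind forecast that the transition state would be late does not hold: the saddle point is central.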